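How high is the barrier for this closure? Turn first to the drawing. `[Au+:4]<-1(<-[P:1](C)(C)c2ccccc2)<-[C:2](#[C:5]1C)c1cc(ccc1[NH2:3])Cc1c2ccccc2c(=O)[nH]n1>>[Au:4]([C:2]1=[C:5]([NH2+:3]c2c1cc(Cc1n[nH]c(c3c1cccc3)=O)cc2)C)<-[P:1](C)(c1ccccc1)C`. What sits on the metal? The ligands on Au4 at the start include dimethylphenylphosphine, and the alkyne C2-C5 sits there side-on. C2 bears a benzene ring, and the next ring carbon carries the amino group N3, while C5 carries a methyl group. A methylene link leads from that benzene ring to a fused ring system with a lactam. What happens here is the attack of an ortho heteroatom on an aryl alkyne bound to gold. By the drawing, C5-N3 forms while Au4-C5 breaks. The neural network potential OrbMol v2 yielded structures and energies. At the end of the step you find an indole ring, with Au4 on C2 and a positive charge on N3.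

The forecaster was given the structures, the type of step, the method and a remark on the start, but no number. The forecaster read the step as an endo closure, with N3 attacking the far alkyne carbon while gold slid onto C2 to leave a vinyl gold species. It reasoned that the phosphine, a fairly strong donor, helped gold slip towards a single sigma bond to C2, though it made the alkyne slightly less electrophilic. It judged that the aryl ring stabilised positive charge at C2, which alone favoured gold on C5, and that gold therefore had to move against that preference, while the methyl group helped by supporting charge at C5 at only a modest steric cost. The forecaster expected a moderate barrier from a nitrogen weakened by conjugation with its ring and a tether forcing a strained approach, and it judged the remote ring system a mere spectator. For the energy change it set the new sigma bonds against the lost side-on hold and alkyne pi bond, and judged the balance only mildly favourable in the gas phase, given the concentrated charge on an acidic nitrogen and the incomplete indole aromaticity. It placed the saddle point somewhat early to central, with gold stretched away from C5 by slippage.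

What did the calculation find? OrbMol v2 imitates ωB97M-V/def2-TZVPD, and a small network taught at this level on similar steps corrected the electronic energies. The system is a singly charged cation, computed without a counterion. Energies are gas-phase electronic energy, measured from the starting form, unless noted. The path passes a saddle point 13.1 kcal/mol above the start in electronic energy. The path was followed from one starting conformer. The guess of 13.0 kcal/mol for the barrier in electronic energy turned out 0.1 kcal/mol too low. For the thermal picture you take 13.6 kcal/mol as the free energy of activation at 298 K and one atmosphere (low modes after Grimme). The correction enters the electronic energy only, and the thermal terms are the potential's own. The electronic energies hold no zero-point energy.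

And the way down? The second minimum sits 6.2 kcal/mol below the first in electronic energy. On end minus start in electronic energy the forecaster gave -6.0 kcal/mol, which is 0.2 kcal/mol too high. That leaves 19.3 kcal/mol in electronic energy for the reverse step. In free energy at 298 K the end lies at -1.3 kcal/mol against the start.

What does the saddle point look like? At the top of the barrier C5-N3 is 2.34 Å, in the final form 1.53 Å. The guess of 2.00 Å for C5-N3 in the transition state was 0.34 Å too short. In the starting form Au4-C5 is 2.29 Å, at the top of the barrier 2.85 Å, in the final form 3.16 Å. The guess of 2.65 Å for Au4-C5 at the saddle turned out 0.20 Å too short. And where does the gold go? Au4-C2 runs from 2.27 Å in the starting form to 2.11 Å at the top of the barrier and to 2.07 Å in the final form. The angle Au4-C2-C5 goes from 75° through 113° at the top of the barrier to 135°. C2-C5 reads 1.26 Å at the top of the barrier, against 1.23 Å in the starting form and 1.33 Å in the final form. The angle P1-Au4-C2 is 170° both at the top of the barrier and in the final form. In the starting form Au4-P1 is 2.30 Å, at the top of the barrier 2.30 Å, in the final form 2.32 Å.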